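`COc1ccccc1[N+:8]([BH3-:3])=[CH2:7]`

Three groups sit on N8 in the step `COc1ccccc1[N+:8]([BH3-:3])=[CH2:7]>>COc1ccccc1[N:8]([BH2:3])[CH3:7]`: the boron B3 with its three hydrogens, among them H3; the methylene carbon C7, drawn with a double bond to N8; and a benzene ring. That ring bears a methoxy group on the carbon next to the one bonded to N8. As drawn, from left to right, this step is a hydride shift from boron to carbon in the Lewis adduct of a borane and an imine. The step starts from the Lewis adduct of the borane and the imine, and the B-N bond stays; the saddle point and the path are computed here for that adduct alone, in the gas phase. As drawn, N8 carries a formal positive charge and B3 a formal negative charge. B3 and C7 are both attached to N8, so H3 passes between two atoms that stand one atom apart. Two bonds change at H3: B3-H3 breaks and H3-C7 forms. C7-N8 drops to a single bond. In the product `[BH2:3][N:8]([CH3:7])c1ccccc1OC`, C7 is the carbon of a methyl group, B3 bears two hydrogens, and neither B3 nor N8 has a formal charge. Counted from the reactant at its lowest located minimum: electronic energies, gas phase, geometries from B3LYP-D3(BJ)/def2-SVP throughout. From M06-2X/def2-TZVP to ωB97M-V/def2-TZVP this step's barrier goes from 27.1 kcal/mol to 27.2 kcal/mol: by +0.1 kcal/mol. Computed alike, 108 steps of its class show a median move of -0.5 kcal/mol; the middle eight tenths reach from -0.9 kcal/mol to +0.3 kcal/mol: this step lies inside that span. Little comes from the class's median move, -0.5 kcal/mol, so look to the allowance; the class's median added to the barrier at M06-2X/def2-TZVP estimates the barrier at ωB97M-V/def2-TZVP for a next step computed alike, 0.8 kcal/mol being the allowance: in the class itself that held for eight of ten or more of the steps. If nothing is added, this step's barrier at M06-2X/def2-TZVP is 0.1 kcal/mol off the one at ωB97M-V/def2-TZVP; the sum with the median, 26.6 kcal/mol, is 0.6 kcal/mol off, within the allowance; on this step the median added makes the miss larger, not smaller. This step is one of the 108 steps counted.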